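The exam question asks how the silyl group travels around the ring in this molecule, how high the barrier is, and where the transition state lies. Start at the reactant end of the path, with every bond still as drawn on the left of this reaction: `Fc1c(F)c(F)c([C:1]2=[CH:7][C@H:6]([SiH3:8])[CH:3]=[CH:2]2)c(F)c1F>>Fc1c(F)c(F)c([C:1]2=[CH:2][C@@H:3]([SiH3:8])[CH:6]=[CH:7]2)c(F)c1F`. The step drawn here, read from left to right, is a [1,5]-sigmatropic shift of a silyl group around a cyclopentadiene ring.

The carbon ring on the left has five members, and a pentafluorophenyl group is attached to it. That group stands on C1, on both sides of the arrow. The ring runs C1, C7, C6, C3, C2 and back to C1. C1-C7 and C3-C2 are drawn as double bonds. C6 is the saturated ring carbon: it holds Si8 and one hydrogen. C3 holds one hydrogen as well and is a direct neighbour of C6. On the right, Si8 stands on C3, so Si8-C6 breaks and Si8-C3 forms. That makes one bond that forms and one that breaks. C3-C2 drops to a single bond, C1-C7 drops to a single bond, C6-C7 rises to a double bond, and C2-C1 rises to a double bond. C7 lies between C6 and C1, and C2 lies between C3 and C1, so the carbon that bears the silicon stands two bonds from C1 on both sides of the arrow.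

Bond orders and energies come in next. What follows is electronic energy at B3LYP-D3(BJ)/def2-SVP in the gas phase wherever nothing else is named, with each barrier counted from the minimum at the reactant end of the path. By bond order is meant the Wiberg bond order in the IAO basis, by charge the IAO charge.

The atoms to watch on the climb are Si8, C3 and C6. 25% into the stretch of the path in which the bonds change, the electronic energy at B3LYP-D3(BJ)/def2-SVP in the gas phase stands at 7.9 kcal/mol above the minimum at the reactant end of the path; Si8-C3 is 2.39 Å long (bond order 0.15), Si8-C6 is 1.99 Å long (0.70).

Where does the transition state lie? The transition state lies at 50% of the stretch of the path in which the bonds change. Judged by how far the bond changes have come, the transition state is central. The path runs in one stage.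

How high is the barrier? The calculation gives a 13.9 kcal/mol barrier in electronic energy above the minimum at the reactant end of the path at B3LYP-D3(BJ)/def2-SVP in the gas phase. Beside it stands a 12.6 kcal/mol barrier in electronic energy above the minimum at the reactant end of the path at ωB97M-V/def2-TZVP//B3LYP-D3(BJ)/def2-SVP in the gas phase.

The descent is read at the same three atoms, Si8, C3 and C6. 99% into the stretch of the path in which the bonds change, the electronic energy at B3LYP-D3(BJ)/def2-SVP in the gas phase stands at 2.5 kcal/mol above the minimum at the reactant end of the path; Si8-C3 is 1.94 Å long (bond order 0.76), Si8-C6 is 2.58 Å long (0.07). The point at 99% of that stretch is not the path's end: its energy stands 2.6 kcal/mol above the minimum at the product end of the path. The step has a -0.1 kcal/mol reaction energy in electronic energy between the minima at the two ends of the path at B3LYP-D3(BJ)/def2-SVP in the gas phase.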